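The bonds to be made and broken stand in `COC(OC)[C:8]#[N+:2][N-:5][C:3](C(F)(F)F)=[CH2:1]>>COC(OC)[C:8]1=[N:2][N:5]=[C:3](C(F)(F)F)[CH2:1]1`: C8-C1 forms, and none breaks. Around that new bond the drawing changes too: C8-N2 drops to a double bond, N5-C3 rises to a double bond, and C3-C1 drops to a single bond. C8 carries the carbon with two methoxy groups, C3 carries the trifluoromethyl group, and C1 is the methylene end. The ring of the product has five atoms.

As drawn, from left to right, this step is a 1,5-electrocyclisation of an N-vinyl nitrile imine.

How high is the saddle point between these two structures, and what energy separates the two ends? The saddle point and the minima on both sides were optimised at B3LYP-D3(BJ)/def2-SVP, and every other level named here is a single point on those structures. Unless something else is named, an energy here is an electronic energy at B3LYP-D3(BJ)/def2-SVP in the gas phase and a barrier is counted from the reactant at its lowest located minimum. For the closing of C8-C1, the calculation gives an 18.0 kcal/mol barrier at B3LYP-D3(BJ)/def2-SVP in the gas phase, in electronic energy, above the reactant at its lowest located minimum. The step as a whole comes with a reaction energy of -38.6 kcal/mol at B3LYP-D3(BJ)/def2-SVP in the gas phase, in electronic energy, between the reactant and the product, each at its lowest located minimum.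

How far does the barrier differ from level to level? The first question concerns the same functional and basis set with the dispersion term left out. That level yields a 19.7 kcal/mol barrier at B3LYP/def2-SVP//B3LYP-D3(BJ)/def2-SVP in the gas phase, in electronic energy, above the reactant at its lowest located minimum. Its value for the whole step is a reaction energy of -37.5 kcal/mol at B3LYP/def2-SVP//B3LYP-D3(BJ)/def2-SVP in the gas phase, in electronic energy, between the reactant and the product, each at its lowest located minimum. At B3LYP-D3(BJ)/def2-SVP, in electronic energy, the D3(BJ) dispersion term lowers the barrier, counted from the reactant at its lowest located minimum, by 1.7 kcal/mol.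

The next three levels share one functional and differ in basis set. What does each give, one basis set after another?

The first of the three yields a 17.4 kcal/mol barrier at M06-2X/6-31G(d)//B3LYP-D3(BJ)/def2-SVP in the gas phase, in electronic energy, above the reactant at its lowest located minimum. For the whole step it gives a reaction energy of -47.0 kcal/mol at M06-2X/6-31G(d)//B3LYP-D3(BJ)/def2-SVP in the gas phase, in electronic energy, between the reactant and the product, each at its lowest located minimum. Set against B3LYP-D3(BJ)/def2-SVP, M06-2X/6-31G(d)//B3LYP-D3(BJ)/def2-SVP moves the barrier, counted from the reactant at its lowest located minimum, by 0.6 kcal/mol: the two values count as about the same; both barriers are in electronic energy in the gas phase.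

The second basis set brings a 17.8 kcal/mol barrier at M06-2X/6-311+G(d,p)//B3LYP-D3(BJ)/def2-SVP in the gas phase, in electronic energy, above the reactant at its lowest located minimum. The whole step then comes with a reaction energy of -45.7 kcal/mol at M06-2X/6-311+G(d,p)//B3LYP-D3(BJ)/def2-SVP in the gas phase, in electronic energy, between the reactant and the product, each at its lowest located minimum. Set against B3LYP-D3(BJ)/def2-SVP, M06-2X/6-311+G(d,p)//B3LYP-D3(BJ)/def2-SVP moves the barrier, counted from the reactant at its lowest located minimum, by 0.2 kcal/mol: the two values count as about the same; both barriers are in electronic energy in the gas phase.

The third brings an 18.9 kcal/mol barrier at M06-2X/def2-TZVP//B3LYP-D3(BJ)/def2-SVP in the gas phase, in electronic energy, above the reactant at its lowest located minimum. Its value for the whole step is a reaction energy of -44.0 kcal/mol at M06-2X/def2-TZVP//B3LYP-D3(BJ)/def2-SVP in the gas phase, in electronic energy, between the reactant and the product, each at its lowest located minimum. Set against B3LYP-D3(BJ)/def2-SVP, M06-2X/def2-TZVP//B3LYP-D3(BJ)/def2-SVP moves the barrier, counted from the reactant at its lowest located minimum, by 0.9 kcal/mol: the two values count as about the same; both barriers are in electronic energy in the gas phase.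

One level remains, with another functional: what does ωB97M-V/def2-TZVP give for these same structures? It returns a 15.1 kcal/mol barrier at ωB97M-V/def2-TZVP//B3LYP-D3(BJ)/def2-SVP in the gas phase, in electronic energy, above the reactant at its lowest located minimum. For the whole step it has a reaction energy of -49.5 kcal/mol at ωB97M-V/def2-TZVP//B3LYP-D3(BJ)/def2-SVP in the gas phase, in electronic energy, between the reactant and the product, each at its lowest located minimum. Set against B3LYP-D3(BJ)/def2-SVP, ωB97M-V/def2-TZVP//B3LYP-D3(BJ)/def2-SVP lowers the barrier, counted from the reactant at its lowest located minimum, by 2.9 kcal/mol; both barriers are in electronic energy in the gas phase.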